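On seeing `N1[C@H](c2ccc(O)cc2)[C@@H](C)[C@H:3]([c:9]2c1c([N+](=O)[O-])ccc2)c1ccc(c(OC)c1)O.[N:4]1(C(=O)c2ccccc2C1=O)[O:8]>>Oc1ccc([C@@H]2[C@H]([C:3]([c:9]3cccc(c3N2)[N+]([O-])=O)c2ccc(O)c(c2)OC)C)cc1.[OH:8][N:4]1C(=O)c2ccccc2C1=O`, the forecaster reasoned that the carbon-hydrogen bond at C3 should be weak, with C3 tertiary and doubly benzylic. Read left to right, the step is a hydrogen atom transfer to the phthalimide N-oxyl radical. The forecaster was shown the drawings, the changing bonds, the method and the questions, but no number.

The forecaster expected the radical left on C3 to spread into both aromatic rings. The methoxyphenol ring should help well, and the nitro-bearing ring should help less. The forecaster argued that the ring nitrogen would give that second ring some density. It expected a fairly strong oxygen-hydrogen bond in the product, so the step should release energy. The electrophilic oxyl should also gain polar help from the electron-rich aryl group, with some positive character on C3 in the transition structure.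

Several things should push the other way. The six-membered ring and the twist of the aryl group should limit how flat the radical could become. The forecaster thought the neighbouring carbon bearing the methyl group would get in the way near H3. It also reasoned that contacts holding the two partners together in the gas phase might be partly lost when the oxyl moved to C3, and that this would raise the apparent barrier.

The forecaster pictured a nearly symmetric transition state that leaned slightly early. It expected H3-O8 to be comparable to C3-H3 because an oxygen-hydrogen bond should be intrinsically shorter than a carbon-hydrogen bond.

Now the calculation. Both energies and geometries were obtained with OrbMol v2 (a neural network potential). The potential was trained to match ωB97M-V/def2-TZVPD. A small network taught on related steps at the potential's target DFT level corrected the electronic energies. Gas-phase electronic energy is meant, measured from the partners' complex.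

The computation yields a barrier of 19.5 kcal/mol. The blind forecast of 12.0 kcal/mol for the barrier ended up 7.5 kcal/mol too low. Next comes a reaction energy of -1.4 kcal/mol from the first minimum to the last, the products staying together as one complex. Only one starting arrangement and conformer of the partners was followed.

Now the bonds around the reacting atoms. For the ring bond at C3, the three structures show C3-C9 of length 1.51 Å at the reactant end, C3-C9 measuring 1.48 Å in the transition state and C3-C9 measuring 1.41 Å at the path's end. For the oxyl's own bond, the same three structures show N4-O8 of length 1.25 Å at the reactant end, N4-O8 measuring 1.32 Å at the saddle and N4-O8 measuring 1.37 Å at the path's product end.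

For the bond that breaks, the calculation gives C3-H3 of length 1.09 Å at the reactant end of the path and C3-H3 measuring 1.28 Å at the saddle. The guess of 1.28 Å for C3-H3 came out right to the printed digit. On the oxygen side, the new bond shows H3-O8 measuring 0.97 Å at the path's product end and H3-O8 measuring 1.29 Å in the transition state. The forecast of 1.25 Å for H3-O8 turned out 0.04 Å too short. The electronic energies contain no zero-point energy, and a hydrogen moves in this step.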